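Azide plus alkene, notes for later. As drawn: `Clc1ccccc1[N:4]=[N+:7]=[N-:9].CN(C)[CH:5]=[CH2:6]>>CN(C)[C@@H:5]1[N:9]=[N:7][N:4](c2ccccc2Cl)[CH2:6]1`. On the azide side, N4 carries the aryl ring, and that ring has a chlorine on the carbon next to the one bonded to N4. N7 is the middle nitrogen, with the formal plus charge, and N9 is the terminal nitrogen, with the formal minus charge and no substituent. On the alkene side, C5 carries the dimethylamino group and one hydrogen, and C6 is the methylene end with two hydrogens.

The labels in the product show which end goes where. Two bonds form, N4-C6 and N9-C5. C6-C5 drops to a single bond. N4-N7 drops to a single bond. The product is drawn with a five-membered ring of three nitrogens and two carbons, with the aryl ring still on N4 and the dimethylamino group still on C5. Every atom of the two reactants stands in the product, and nothing leaves.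

The step drawn here, read from left to right, is a 1,3-dipolar cycloaddition of an azide to an alkene.

Open items for these notes: the place of the transition state on the path, its height, and the progress of the two forming bonds there. Ground rules for all the numbers below: unless something else is named, an energy here is an electronic energy at B3LYP-D3(BJ)/def2-SVP in the gas phase and a barrier is counted from the complex of the two partners. Also, the bond orders are of Wiberg's kind, in the IAO basis.

The two pairs to watch are N4 with C6 and N9 with C5. For those two pairs, 2% of the way along the stretch of the path in which the bonds change, the electronic energy at B3LYP-D3(BJ)/def2-SVP in the gas phase lies 12.1 kcal/mol above the complex of the two partners; N4-C6 measures 2.50 Å (bond order 0.06), N9-C5 measures 2.65 Å (0.05).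

Where does the transition state lie? The transition state is reached at 46% of the stretch of the path in which the bonds change.

And how high does it stand? The calculation finds a 23.0 kcal/mol barrier at B3LYP-D3(BJ)/def2-SVP in the gas phase, in electronic energy, above the complex of the two partners. Right beside it goes a 27.7 kcal/mol barrier at ωB97M-V/def2-TZVP//B3LYP-D3(BJ)/def2-SVP in the gas phase, in electronic energy, above the complex of the two partners.

How far have the two forming bonds come at that point? At the transition state the two forming bonds stand, on average, at 39% of their change in bond order; under 40% counts as early and over 60% as late, so it is early; the per cent of the stretch measures something else, the place on the way.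

Along the path the bonds change in one stage.

Next stop, again with N4-C6 and N9-C5 in view: 50% of the way along the stretch of the path in which the bonds change, the electronic energy at B3LYP-D3(BJ)/def2-SVP in the gas phase lies 22.8 kcal/mol above the complex of the two partners; N4-C6 measures 2.00 Å (bond order 0.45), N9-C5 measures 2.13 Å (0.39).

At 50% of that stretch the path is not yet at its end: the energy there lies 36.3 kcal/mol above the minimum at the product end of the path. The full step has a -13.5 kcal/mol reaction energy at B3LYP-D3(BJ)/def2-SVP in the gas phase, in electronic energy, between the minima at the two ends of the path.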